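`C=[C:7](C)[N+:3](/C([O-])=[N:5]/N)=[CH2:8]`

Two bonds carry this step: N5-C7 forms and C7-N3 breaks. In the reactant `C=[C:7](C)[N+:3](/C([O-])=[N:5]/N)=[CH2:8]`, C7 is the substituted carbon of an isopropenyl group and is attached to the positively charged N3. N3 also holds the methylene carbon C8 through a double bond and is bonded to the central carbon that bears the negatively charged oxygen. That same central carbon is doubly bonded to N5, and N5 carries an amino group. N3 and N5 are thus both attached to one carbon, and the isopropenyl group passes from one nitrogen to the other across it. In the product `C=[C:7](C)[N:5](N)C(=O)[N:3]=[CH2:8]` the formal charges are gone. The central carbon is drawn as a carbonyl group, N5 holds the amino group and C7, and N3 keeps its double bond to C8.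

The saddle point and the minima on both sides of it were optimised at B3LYP-D3(BJ)/def2-SVP in the gas phase; every other level enters as a single point on those structures. How high is the barrier for this migration? What does going from the level of the geometry to each of the other levels do to the number?

An energy needs its convention: barriers are counted from the minimum at the reactant end of the path; unless something else is named they are given in electronic energy, in the gas phase, at B3LYP-D3(BJ)/def2-SVP. The shifts are taken one level at a time. For the M06-2X level, set against B3LYP-D3(BJ)/def2-SVP, M06-2X/def2-TZVP//B3LYP-D3(BJ)/def2-SVP raises the barrier, counted from the minimum at the reactant end of the path, by 2.5 kcal/mol, both in electronic energy in the gas phase. For the ωB97M-V level, set against B3LYP-D3(BJ)/def2-SVP, ωB97M-V/def2-TZVP//B3LYP-D3(BJ)/def2-SVP moves the barrier, counted from the minimum at the reactant end of the path, by 0.3 kcal/mol, which counts as about the same, both in electronic energy in the gas phase.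

The barriers themselves come in the same order of levels: keeping the structures of the saddle point and of the minima on both sides as B3LYP-D3(BJ)/def2-SVP gave them, the barrier in electronic energy above the minimum at the reactant end of the path in the gas phase is 36.1 kcal/mol at B3LYP-D3(BJ)/def2-SVP, 38.6 kcal/mol at M06-2X/def2-TZVP and 36.4 kcal/mol at ωB97M-V/def2-TZVP.

The remaining question is what the step releases or costs between its two minima. The calculation gives a reaction energy in electronic energy between the minima at the two ends of the path at B3LYP-D3(BJ)/def2-SVP in the gas phase that comes to -22.2 kcal/mol. The single points at the next level yield a reaction energy in electronic energy between the minima at the two ends of the path at M06-2X/def2-TZVP//B3LYP-D3(BJ)/def2-SVP in the gas phase that comes to -23.9 kcal/mol. The last of the three levels has a reaction energy in electronic energy between the minima at the two ends of the path at ωB97M-V/def2-TZVP//B3LYP-D3(BJ)/def2-SVP in the gas phase that comes to -26.2 kcal/mol.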